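The left-hand molecule of `N#CC[C:5]#[N+:8][S-:4].COC[C:7](c1ncco1)=[O:3]>>COC[C@:7]1(c2ncco2)[C:5](CC#N)=[N:8][S:4][O:3]1` carries a cyanomethyl group on C5, and the right-hand molecule carries a methoxymethyl group and an oxazole ring on the carbonyl carbon C7. The step drawn here, read from left to right, is a 1,3-dipolar cycloaddition of a nitrile sulfide to a carbonyl group. This way round is one of two ways in which these two partners could add; calculation alone does not settle which way such partners take in an experiment. In `N#CC[C:5]#[N+:8][S-:4]` the reacting atoms form a chain from C5 through N8 to S4: C5 is triple-bonded to N8, N8 carries the formal positive charge, and S4, a terminal sulfur with one bond, carries the formal negative charge. A methylene carbon stands between C5 and the cyano group. In `COC[C:7](=[O:3])c1ncco1` C7 is double-bonded to O3. Its two other neighbours are the methylene carbon of the methoxymethyl group and the oxazole carbon that lies between the ring oxygen and the ring nitrogen. Two bonds form: C5-C7 joins the two carbon ends, and S4-O3 joins the sulfur end to the carbonyl oxygen. C7-O3 drops to a single bond, and C5-N8 is drawn double in `COC[C@@:7]1(c2ncco2)[O:3][S:4][N:8]=[C:5]1CC#N`. N8 and S4 bear no formal charge in this product. The atoms C5, N8, S4, O3 and C7 make up a five-membered ring in which sulfur and oxygen are neighbours. C7 carries four different groups in the product, and the drawing gives one configuration at this centre. The level is B3LYP-D3(BJ)/def2-SVP throughout, and the kind of energy is electronic; every structure stays as optimised in the gas phase; a solvent model changes the energy alone; barriers are heights above the separated molecules. From the gas phase to a conductor-like polarizable continuum model of toluene this step's barrier goes from 5.1 kcal/mol to 9.1 kcal/mol: the change of medium shifts the barrier by +4.0 kcal/mol. Across the 52 steps counted in this class, the median shift of the barrier is +1.9 kcal/mol; eight of ten lie between +1.2 kcal/mol and +2.7 kcal/mol; this step is not one of the counted; it lies above that span; the remark given above for this step is of the kind for which most steps were kept out of such counts. When a further step of the class is taken up, add 1.9 kcal/mol to the value in the gas phase, and the result estimates that step's barrier in the conductor-like model of toluene, the margin being 0.8 kcal/mol, the span's greatest distance from the median; the margin speaks of the shift alone and leaves open whether the continuum model is right. With this step's own numbers the rule reads 5.1 kcal/mol plus 1.9 kcal/mol, or 7.0 kcal/mol, beside 9.1 kcal/mol computed in the conductor-like model of toluene, so that 2.1 kcal/mol lies between the two, outside the margin; had nothing been added, 4.0 kcal/mol would lie between the two.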